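The ring of atoms in which the bonds change comes from this step: `C/[N+:5]([O-:9])=[CH:4]/C#N.C/[N:1]=[CH:8]/CC(F)(F)F>>C[N:5]1[O:9][N:1](C)[C@H:8](CC(F)(F)F)[C@@H:4]1C#N`.

Which atoms make up that ring? At the saddle point the reacting atoms C4, N5, O9, N1 and C8 form a ring of five atoms. On the left of the drawing, C4 carries the cyano group and a double bond to N5. N5 carries a formal positive charge, a methyl group and O9, which carries a formal negative charge. In the second molecule, N1 carries a methyl group and a double bond to C8, and C8 carries the trifluoroethyl group.

Which bonds differ between the two sides? C4-C8 forms and O9-N1 forms. C4-N5 drops to a single bond, and C8-N1 drops to a single bond.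

The step drawn here, read from left to right, is a 1,3-dipolar cycloaddition of a nitrone to an imine. This way round is one of two ways in which these two partners could add; calculation alone does not settle which way such partners take in an experiment.

Where was the saddle point found? The endo saddle point and the minima on both sides were optimised at B3LYP-D3(BJ)/def2-SVP in gas phase. Every other level in this account is a single point on those geometries.

Two questions stay open. What does each other level do to the barrier, and what is the barrier at each? In what comes next, unless the sentence names something else, read every energy as electronic energy at B3LYP-D3(BJ)/def2-SVP in the gas phase and every barrier as measured from the separated molecules.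

Two of the other levels share their density functional with the geometry's own level and differ from it in basis set. For the first of these, with B3LYP-D3(BJ)/def2-SVP as the reference, B3LYP-D3(BJ)/6-31G(d)//B3LYP-D3(BJ)/def2-SVP moves the barrier, counted from the separated molecules, by no more than 0.8 kcal/mol, in electronic energy in the gas phase: the two values count as about the same. For the second, with B3LYP-D3(BJ)/def2-SVP as the reference, B3LYP-D3(BJ)/def2-TZVP//B3LYP-D3(BJ)/def2-SVP gives a barrier, counted from the separated molecules, that is 6.1 kcal/mol higher, in electronic energy in the gas phase.

What of the levels with another functional? The next one differs in functional and basis set: with B3LYP-D3(BJ)/def2-SVP as the reference, M06-2X/6-311+G(d,p)//B3LYP-D3(BJ)/def2-SVP gives a barrier, counted from the separated molecules, that is 4.3 kcal/mol higher, in electronic energy in the gas phase. Another differs in functional alone: with B3LYP-D3(BJ)/def2-SVP as the reference, PBE0-D3(BJ)/def2-SVP//B3LYP-D3(BJ)/def2-SVP gives a barrier, counted from the separated molecules, that is 1.5 kcal/mol lower, in electronic energy in the gas phase. The final one again differs in both: with B3LYP-D3(BJ)/def2-SVP as the reference, ωB97X-D/def2-TZVP//B3LYP-D3(BJ)/def2-SVP gives a barrier, counted from the separated molecules, that is 7.0 kcal/mol higher, in electronic energy in the gas phase.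

How high is the barrier itself at each of them? One set of structures, the saddle point and the minima on both sides as optimised at B3LYP-D3(BJ)/def2-SVP, gives a barrier in electronic energy above the separated molecules in the gas phase of 25.6 kcal/mol at B3LYP-D3(BJ)/def2-SVP, 24.8 kcal/mol at B3LYP-D3(BJ)/6-31G(d), 31.7 kcal/mol at B3LYP-D3(BJ)/def2-TZVP, 29.9 kcal/mol at M06-2X/6-311+G(d,p), 24.1 kcal/mol at PBE0-D3(BJ)/def2-SVP and 32.6 kcal/mol at ωB97X-D/def2-TZVP.

Now the reaction energies, taken level by level in the same way. The geometry's own level comes with a 5.5 kcal/mol reaction energy in electronic energy between the separate, relaxed molecules of the two sides at B3LYP-D3(BJ)/def2-SVP in the gas phase. The two levels that share its functional give a 3.4 kcal/mol reaction energy in electronic energy between the separate, relaxed molecules of the two sides at B3LYP-D3(BJ)/6-31G(d)//B3LYP-D3(BJ)/def2-SVP in the gas phase and a 12.3 kcal/mol reaction energy in electronic energy between the separate, relaxed molecules of the two sides at B3LYP-D3(BJ)/def2-TZVP//B3LYP-D3(BJ)/def2-SVP in the gas phase. The three remaining levels give a -0.4 kcal/mol reaction energy in electronic energy between the separate, relaxed molecules of the two sides at M06-2X/6-311+G(d,p)//B3LYP-D3(BJ)/def2-SVP in the gas phase, a -0.9 kcal/mol reaction energy in electronic energy between the separate, relaxed molecules of the two sides at PBE0-D3(BJ)/def2-SVP//B3LYP-D3(BJ)/def2-SVP in the gas phase and a 5.2 kcal/mol reaction energy in electronic energy between the separate, relaxed molecules of the two sides at ωB97X-D/def2-TZVP//B3LYP-D3(BJ)/def2-SVP in the gas phase.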